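Bonds to make in `C/[CH:4]=[N+:2](/C)[O-:7].COC(=O)[C:6](C(F)(F)F)=[O:3]>>COC(=O)[C@@:6]1(C(F)(F)F)[O:7][N:2](C)[C@@H:4](C)[O:3]1`: C4-O3 and O7-C6 are new, C4-N2 drops to a single bond, O3-C6 drops to a single bond, and no pair of bonded atoms comes apart. As drawn, from left to right, this step is a 1,3-dipolar cycloaddition of a nitrone to a carbonyl group. Left side, the nitrone: C4 is the carbon end of the double bond to N2 and carries one methyl group and one hydrogen. N2 carries the other methyl group and a formal positive charge, and its remaining neighbour is O7, which has a formal negative charge. The carbonyl partner has its reacting double bond between C6 and O3, and C6 also bears a trifluoromethyl group and a methoxycarbonyl group. Right side, a single molecule: a saturated five-membered ring with two oxygens, one nitrogen and two carbons, and with no formal charge on any atom. The ring runs C6, O7, N2, C4, O3 and back to C6. C6 now holds both ring oxygens beside its trifluoromethyl and methoxycarbonyl groups, and it has no hydrogen. C4 has N2 and O3 as its ring neighbours, next to its methyl group and hydrogen, which puts a nitrogen and an oxygen on one carbon. N2 has three single bonds, to O7, to C4 and to its methyl group. C4 and C6 are both stereocentres in the product, each with a defined configuration as drawn.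

A reaction energy is the difference between the separate, relaxed molecules of the two sides; both levels are run on one set of geometries, from B3LYP-D3(BJ)/def2-SVP; electronic energies in the gas phase are used throughout. This step's reaction energy is -18.2 kcal/mol at B3LYP/def2-SVP and -25.5 kcal/mol at B3LYP-D3(BJ)/def2-SVP, a shift of -7.3 kcal/mol. For this class (36 counted steps), shifts run from -7.4 kcal/mol to -5.2 kcal/mol in eight cases of ten, with a median of -6.6 kcal/mol; this step, one of those counted, lies inside that span. As to a further step of the class, its reaction energy at B3LYP/def2-SVP less 6.6 kcal/mol stands for the one at B3LYP-D3(BJ)/def2-SVP, usually to within 1.4 kcal/mol (how far the span above reaches from its median); such a margin covers the move from one level to the other and says nothing of the error left at the second. This step by the rule: -18.2 kcal/mol less 6.6 kcal/mol comes to -24.8 kcal/mol; at B3LYP-D3(BJ)/def2-SVP the calculation gives -25.5 kcal/mol; the difference, 0.7 kcal/mol, is inside the margin.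

How often such an estimate holds was counted on some computed cases of the class; for further cases it may hold less often.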